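How far does the barrier of this step shift between two kinds of calculation, and what should I allow for on a next step of its kind?

Read the groups off the drawing first: `C[CH2:5][OH:4].C/[N:2]=[CH:7]/C1OCCO1>>C[CH:5]=[O:4].C[NH:2][CH2:7]C1OCCO1`. As drawn, from left to right, this step is an uncatalysed transfer of two hydrogens from an alcohol to an imine.

The alcohol is ethanol, `C[CH2:5][OH:4]`. Its C5 bears a methyl group, O4, H5 and one further hydrogen, and its O4 bears H4. The imine is `C/[N:2]=[CH:7]/C1OCCO1`. Its N2 bears a methyl group and is double-bonded to C7, and C7 bears one hydrogen and a ring substituent. That ring has five atoms, two of them oxygens, and it is joined to C7 through the ring carbon that carries both oxygens.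

Four bonds to hydrogen change: H5-C5 breaks and H5-C7 forms, while O4-H4 breaks and H4-N2 forms. C5-O4 rises to a double bond, and C7-N2 drops to a single bond. The products are acetaldehyde, `C[CH:5]=[O:4]`, with its new carbonyl group, and the amine `C[NH:2][CH2:7]C1OCCO1`, whose N2 now bears the former H4 and whose C7 now bears the former H5.

Geometries from B3LYP-D3(BJ)/def2-SVP; on them electronic energies in the gas phase, barriers from the separated molecules. This step's barrier is 16.6 kcal/mol at B3LYP-D3(BJ)/def2-SVP and 28.7 kcal/mol at ωB97M-V/def2-TZVP: it moves by +12.1 kcal/mol. In its class the 188 steps computed alike have a median move of +10.9 kcal/mol; eight of ten are found in the span from +10.1 kcal/mol to +11.8 kcal/mol: this step lies over the upper end of that span. For a next step computed alike, put the ωB97M-V/def2-TZVP barrier at the B3LYP-D3(BJ)/def2-SVP barrier plus the class's median, allowance 0.9 kcal/mol: eight of ten or more of the steps counted came within the allowance. Before anything is added, this step's two barriers stand 12.1 kcal/mol apart; the sum with the median, 27.5 kcal/mol, is 1.2 kcal/mol off, outside the allowance. This step is one of the 188 steps counted.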